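The problem as set: take `O=[C:5]=[N:8][NH:3][OH:1]>>[H]/[N:3]=[N:8]/[C:5](=O)[OH:1]`. How high is the barrier above the reactant, and what is the reaction energy? The answer is wanted in the following convention. The saddle point and the energies are the RGD1 data set's: electronic energies at B3LYP-D3/TZVP in the gas phase, each side as the set optimised it. The set assigned the saddle point to this reaction with a trained classifier and reports no path followed from it at a DFT level. Bond orders (Wiberg, IAO basis) and IAO charges are ours, at B3LYP-D3(BJ)/def2-SVP on the set's geometries.

I begin with the drawn structures. In the reactant the hydroxyl oxygen O1 sits on N3, N3 is bonded to N8, and N8 is doubly bonded to C5. In the product O1 sits on C5. So N3-O1 breaks and O1-C5 forms. N3-N8 rises to a double bond, and N8-C5 drops to a single bond. The reacting atoms O1, N3, N8 and C5 form a ring of four atoms at the transition state. That is the kind of saddle point I am dealing with.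

How high should it be? The forecaster reasoned that a weak breaking bond and an electrophilic carbon would lower the cost. It thought that the tight ring and the bending of the cumulated unit would raise it. It expected the nitrogen-oxygen bond to stretch considerably and the new carbon-oxygen contact to be long at the saddle point.

I turn to the geometry. For the forming bond, the blind forecast of 1.95 Å for O1-C5 at the transition state came out 0.15 Å too long, which counts as a hit. The forecast of 1.95 Å for N3-O1 came out 0.07 Å too long, which counts as a hit. I commit to a four-membered saddle point with both contacts stretched.

How far has each bond come? O1-C5 has made 43% of its change in bond order, and N3-O1 has made 46% of its change in bond order. This is a central transition state.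

Now the climb. The calculation finds a barrier of 38.1 kcal/mol above the reactant. On that height: the blind forecast of 45.0 kcal/mol for the barrier came out 6.9 kcal/mol too high.

What remains is the other side. The computed balance is a reaction energy of -29.2 kcal/mol. The way back has a 67.3 kcal/mol reverse barrier above the product.

Answer: a barrier of 38.1 kcal/mol above the reactant at B3LYP-D3/TZVP; a reaction energy of -29.2 kcal/mol at B3LYP-D3/TZVP.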